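I start with the groups on the reacting atoms in `C[CH:1]=[N+:7]=[N-:5].CO/[CH:6]=[CH:4]/C>>CO[C@H:6]1[C@H:1](C)[N:7]=[N:5][C@@H:4]1C`. C1 carries a methyl group and one hydrogen. It is bonded to N7, and N7 is bonded to the terminal N5. On the alkene, C6 bears the methoxy group through its oxygen. C4 bears a methyl group. Each alkene carbon also keeps one hydrogen. So every carbon that reacts has a substituent. I note that and move on.

The step drawn here, read from left to right, is a 1,3-dipolar cycloaddition of a diazo compound to an alkene.

Now the bonds. C1-C6 forms. N5-C4 forms. Those two new bonds close a ring of five atoms: C1, N7, N5, C4 and C6. C6-C4 drops to a single bond, and so does C1-N7.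

How high is the barrier? I begin with the forecast made from the structures alone. The forecaster reasoned that the diazo compound was a nucleophilic dipole. It reasoned that the methoxy group made C4 the electron-rich alkene carbon. It judged the pairing of C1 with C6 and of N5 with C4 to be electronically disfavoured, but it misread the polarity: the nucleophilic end of a diazo compound is the carbon, so this is the polarity-matched pairing. The forecaster thought both partners electron-rich, and it expected a large orbital gap and a weak interaction. It assumed an added cost from methoxy meeting methyl at the forming C1-C6 bond. The forecaster concluded that the barrier would stand above that of the unsubstituted parent reaction.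

The overall energy comes next. The forecaster reasoned that two pi bonds became two sigma bonds in the new ring. It expected a strongly exothermic step. It expected the cost of the ring and cis substituent interactions to temper that release.

Now I commit to numbers. The setting, unless another is named: electronic energy, ωB97M-V/def2-TZVP//B3LYP-D3(BJ)/def2-SVP, the gas phase, with a barrier measured from the separated molecules. The calculation finds a barrier of 19.4 kcal/mol in electronic energy above the separated molecules at ωB97M-V/def2-TZVP//B3LYP-D3(BJ)/def2-SVP in the gas phase. The blind forecast of 23.0 kcal/mol for the barrier in electronic energy above the separated molecules at ωB97M-V/def2-TZVP//B3LYP-D3(BJ)/def2-SVP in the gas phase came out 3.6 kcal/mol too high.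

I keep the geometries and change the level. On the geometries optimised at B3LYP-D3(BJ)/def2-SVP, the saddle point's and those of the minima on both sides, the barrier in electronic energy above the separated molecules in the gas phase comes to 16.0 kcal/mol at B3LYP-D3(BJ)/def2-SVP, 22.0 kcal/mol at B3LYP/6-31G(d), 14.2 kcal/mol at B3LYP-D3(BJ)/6-31G(d), 17.2 kcal/mol at PBE0-D3(BJ)/def2-TZVP and 19.4 kcal/mol at ωB97M-V/def2-TZVP.

Next I set each level against the one that made the geometries. In electronic energy in the gas phase, the change from B3LYP-D3(BJ)/def2-SVP to B3LYP/6-31G(d)//B3LYP-D3(BJ)/def2-SVP raises the barrier, counted from the separated molecules, by 6.0 kcal/mol. Adding the dispersion term to that small basis brings a second case: in electronic energy in the gas phase, the change from B3LYP-D3(BJ)/def2-SVP to B3LYP-D3(BJ)/6-31G(d)//B3LYP-D3(BJ)/def2-SVP lowers the barrier, counted from the separated molecules, by 1.8 kcal/mol. The third case is this: in electronic energy in the gas phase, the change from B3LYP-D3(BJ)/def2-SVP to PBE0-D3(BJ)/def2-TZVP//B3LYP-D3(BJ)/def2-SVP raises the barrier, counted from the separated molecules, by 1.2 kcal/mol.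

Last come the solvent models, one at a time. Going from the gas phase to a conductor-like polarizable continuum model of acetonitrile at B3LYP-D3(BJ)/def2-SVP, in electronic energy, moves the barrier, counted from the separated molecules, by 0.7 kcal/mol: the two values count as about the same. Next, going from the gas phase to the SMD (solvation model based on density) continuum model of acetonitrile at B3LYP-D3(BJ)/def2-SVP, in electronic energy, moves the barrier, counted from the separated molecules, by 0.2 kcal/mol: the two values count as about the same. Then, going from the gas phase to a conductor-like polarizable continuum model of toluene at B3LYP-D3(BJ)/def2-SVP, in electronic energy, moves the barrier, counted from the separated molecules, by 0.4 kcal/mol: the two values count as about the same. Finally, going from the gas phase to the SMD (solvation model based on density) continuum model of toluene at B3LYP-D3(BJ)/def2-SVP, in electronic energy, moves the barrier, counted from the separated molecules, by 0.2 kcal/mol: the two values count as about the same.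

Where does the step lead? The path ends with a reaction energy of -33.1 kcal/mol in electronic energy between the minima at the two ends of the path at ωB97M-V/def2-TZVP//B3LYP-D3(BJ)/def2-SVP in the gas phase. The geometry level shows a reaction energy of -24.1 kcal/mol in electronic energy between the minima at the two ends of the path at B3LYP-D3(BJ)/def2-SVP in the gas phase. The separate molecules show a reaction energy of -38.8 kcal/mol in electronic energy between the separate, relaxed molecules of the two sides at ωB97M-V/def2-TZVP//B3LYP-D3(BJ)/def2-SVP in the gas phase. The blind forecast of -36.0 kcal/mol for the reaction energy in electronic energy between the separate, relaxed molecules of the two sides at ωB97M-V/def2-TZVP//B3LYP-D3(BJ)/def2-SVP in the gas phase came out 2.8 kcal/mol too high.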